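I look at the drawing: `c12c(cc[c:2](n2)[Cl:7])c(N2CCN(CCCNc3ccnc4cc(ccc34)C(F)(F)F)CC2)ccc1.c1[n-:1]ncc1>>C(N1CCN(CC1)c1c2c(n[c:2](-[n:1]3nccc3)cc2)ccc1)CCNc1ccnc2cc(C(F)(F)F)ccc12.[Cl-:7]`. The forecaster reasoned that the ring nitrogen beside C2 could take up the negative charge of an attack at that carbon. It thought that nitrogen would act much as a nitro group would on a benzene ring.

I stop and read the structures myself. C2 bears Cl7 and stands next to the ring nitrogen of the substrate. N1 carries the formal negative charge of the pyrazolide. In the product N1 sits on C2, and chloride stands apart. Two bonds change: C2-N1 forms and C2-Cl7 breaks. The change drawn is an attack by an anionic nucleophile at an aromatic carbon that bears a halogen.

Back to the forecaster's line. The forecaster expected only moderate activation. It reasoned that the piperazinyl nitrogen should donate a little electron density. It judged pyrazolide to be a soft, delocalised anion and chloride a good leaving group. The forecaster reasoned that addition to the ring should be the costly part of the step, so the new bond should be well formed at the transition state. The forecaster expected C2-Cl7 to be stretched there, with chloride loosening. It expected three influences on the barrier. The forecaster argued that attraction between the ion and the molecule would be partly given up at the saddle point. It thought the lost aromatic character of the pyridine ring would add to the cost, and it thought the good leaving group would lower it. From this the forecaster guessed one value for the barrier and one length for each changing bond.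

I commit to the calculation now. OrbMol v2 (a neural network potential) yielded both energies and geometries. Counting starts at the complex of both partners, with gas-phase electronic energy.

I take the height of the step. The calculation shows a barrier of 19.9 kcal/mol. The blind guess of 16.0 kcal/mol for the barrier lies 3.9 kcal/mol under the calculated value. The whole step comes with a reaction energy of -36.9 kcal/mol between the path's two minima, where the products stay together as one complex. The barrier starts from one arrangement and conformer of the partners, and a lower one is not ruled out.

I move to the electrons and the bonds. Bond orders (Wiberg) and charges stem from GFN2-xTB. Charge comes next. The pyrazolide has given up electron density at the transition state, and the substrate has taken up electron density at the transition state.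

Now the new bond. The calculation places C2-N1 at 1.42 Å at the path's end. The computed structure has a C2-N1 separation of 1.96 Å at the transition state. The guess of 1.80 Å for C2-N1 is 0.16 Å shorter than the calculated value. I write down a bond order of 0.38 for C2-N1 and a bond order of 0.90 for C2-Cl7.

Last comes the chlorine. The computed geometry has C2-Cl7 at 1.75 Å at the reactant end of the path, then C2-Cl7 at 1.79 Å at the transition state. The guess of 2.10 Å for C2-Cl7 is 0.31 Å longer than the calculated value. The potential stands in for ωB97M-V with def2-TZVPD. The energy of the saddle point was lowered by three tenths of a kcal/mol, to match DFT on related steps.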